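Student: When the ring of `CC=C1OO1` opens to `CC=C=[O+][O-]`, where along the way does the energy go, and how high is the top?

Tutor: Start with what the drawing shows. The reactant, with labels `CC=[C:5]1[O:4][O:9]1`, has a three-membered ring made of one carbon and two oxygens. C5 is the ring carbon. It is bonded to O4 and to O9, and the two oxygens are bonded to each other. Outside the ring, C5 carries a double bond to a carbon that bears a methyl group. In the product, `CC=[C:5]=[O+:4][O-:9]`, C5-O9 breaks, and C5-O4 rises to a double bond. The oxygen-oxygen bond is drawn the same on both sides, with a formal positive charge on O4 and a formal negative charge on O9. No bond forms.

A forecaster who saw only these structures thought about the height of the climb. The forecaster reasoned that C5 is squeezed into a ring angle unsuited to a trigonal centre and that opening would let it straighten toward a cumulene. It reasoned that the oxygen-oxygen bond survives and one carbon-oxygen bond is traded up from single to double, so the cost should be moderate. The forecaster thought the charge-separated cumulene would itself be costly, so the product should lie near the ring or somewhat above it and the transition state should be central. With only one bond breaking and the others adjusting continuously, the path was expected to run in one stage.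

Now walk the path. Two conventions are needed. For the energies, the level is B3LYP-D3(BJ)/def2-SVP in the gas phase and the energies are given in electronic energy, unless something else is named; a barrier is counted from the minimum at the reactant end of the path. For the bonds, the bond orders are of Wiberg's kind, in the IAO basis and the charges are IAO charges.

Look at the breaking bond: at 2% of the stretch of the path in which the bonds change the electronic energy at B3LYP-D3(BJ)/def2-SVP in the gas phase is 11.9 kcal/mol above the minimum at the reactant end of the path, with C5-O9 at 1.40 Å (bond order 0.96). Keep your eye on the same bond: at 100% of that stretch the energy is 49.1 kcal/mol, with C5-O9 at 1.98 Å (bond order 0.30).

Where is the top relative to these points? In the calculation, the transition state comes at 102% of the stretch of the path in which the bonds change. On that placement, the blind forecast that the transition state would be central does not hold: judged by how far the bond changes have come, the transition state is late.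

What about the shape of the profile? The forecast that the path would run in one stage holds: the path runs in one stage.

Now the height. The path's own top corresponds to a 49.1 kcal/mol barrier in electronic energy above the minimum at the reactant end of the path at B3LYP-D3(BJ)/def2-SVP in the gas phase. A single-point energy on the same geometries yields a 48.3 kcal/mol barrier in electronic energy above the minimum at the reactant end of the path at ωB97M-V/def2-TZVP//B3LYP-D3(BJ)/def2-SVP in the gas phase. The blind forecast of 18.0 kcal/mol for the barrier in electronic energy above the minimum at the reactant end of the path at B3LYP-D3(BJ)/def2-SVP in the gas phase came out 31.1 kcal/mol too low.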